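The forecaster's first thought came on seeing `[c:5]1([CH2:7])[n:2]nc(NS(c2ccc(N)cc2)(=O)=O)s1.c1cccc(c1)S(=O)(=O)[CH:9]=[CH2:1]>>s1[c:5]([CH2:7][CH2:1][CH:9]S(=O)(c2ccccc2)=O)[n:2]nc1NS(=O)(c1ccc(cc1)N)=O`. The forecaster reasoned that the radical at C7 would spread into the ring, much like a benzylic radical. It concluded that such a radical should be fairly stabilised and not very reactive. Addition should therefore cost more than for a simple alkyl radical. The forecaster thought the ring nitrogens and the ring sulfur would pull electron density away from the radical. That radical should then be less nucleophilic than an ordinary benzyl radical. The polar match with the alkene should be only modest, though the sulfonyl group was thought to lower the acceptor orbital and give the new radical at C9 some stabilisation. The forecaster judged the step to be moderately exothermic. A step like that should have an early to middling transition state. The forecaster expected the C7-C1 distance to be long there.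

On the barrier, the forecaster assumed the entropy cost of pairing the partners to be mostly paid in the bound reference. It reasoned that soft modes and some contacts between the partners would be lost at the tighter transition state. The free energy barrier should then stand above the electronic one.

What happens here is an addition of a carbon radical to an alkene that carries an acceptor group.

My own reading of the drawing: C7 hangs on C5 of the five-membered thiadiazole ring, C1 is the terminal alkene carbon, and C9 bears the sulfonyl group. The new bond is C7-C1, C1-C9 drops to a single bond, and the product carries its radical centre on C9.

Now the calculation. Both energies and geometries are those of OrbMol v2, which is a neural network potential. For the energies, the zero is the two partners' complex, in gas-phase free energy (298 K, 1 atm, low modes treated after Grimme).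

How high is it? The calculation lands on a 14.8 kcal/mol barrier. The blind forecast of 11.0 kcal/mol for the barrier lay 3.8 kcal/mol too low. The start is one located arrangement of the partners, in one conformer, which need not be the lowest.

For the energy of the whole step, the calculation finds a -6.3 kcal/mol reaction energy between the two end minima.

Now the geometry, one bond at a time. The alkene carbons give C1-C9 at 1.32 Å in the path's first minimum, C1-C9 at 1.36 Å at the transition state and C1-C9 at 1.48 Å at the product end of the path. The link between the ring and the radical carbon gives C5-C7 of length 1.37 Å at the start of the path, C5-C7 at 1.43 Å at the saddle point and C5-C7 at 1.50 Å at the path's product end. Inside the ring, the optimised structures have N2-C5 of length 1.34 Å at the path's start, N2-C5 at 1.31 Å at the saddle point and N2-C5 at 1.29 Å at the product end of the path.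

That leaves the new bond, with a C7-C1 separation of 1.55 Å at the product end of the path and C7-C1 at 2.13 Å in the transition state. The guess of 2.29 Å for C7-C1 lay 0.16 Å too long. The potential was built to copy ωB97M-V with def2-TZVPD.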